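The two partners are `C[NH:5]O` and `C=[CH:1][C:6](N)=O`. In the first, N5 bears a methyl group, a hydroxyl group and the hydrogen H5. In the second, C6 is a carbonyl carbon that carries an amino group, and its neighbour C1 is the inner carbon of a vinyl group. The products are `C[N:5](O)[C:6](N)=O` and `C=[CH2:1]`.

Which bonds must change? N5-C6 forms and H5-C1 forms. N5-H5 breaks and C6-C1 breaks. The reacting atoms N5, H5, C1 and C6 make a ring of four atoms at the transition state.

What would one expect from the drawings alone? The forecaster reasoned that C6 is the natural electrophile and that N5 would attack it at the outset. It reasoned that C1 is a poor leaving group and a poor acceptor for the hydrogen, so the carbon-carbon cleavage should come only once the new nitrogen-carbon bond had grown. The forecaster pictured a path over one saddle that would look like an addition stage and then an elimination stage. The forecaster judged that the hard bond breaking would still be going on at the saddle, so the transition state should be late. The forecaster thought that the four-membered ring would gain no pericyclic help and that the exchange should be about thermoneutral, so the barrier would reflect the cost of the four-centre geometry.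

Two conventions come before any number. For the energies, unless something else is named, an energy here is an electronic energy at B3LYP-D3(BJ)/def2-SVP in the gas phase, and a barrier is counted from the complex of the two partners. For the bonds, bond orders are Wiberg bond orders in the IAO basis.

Where do the four bonds stand in the opening part of the stretch? The pair to watch is the new bond at the carbonyl carbon and the old bond to the vinyl group: at 26% of the stretch of the path in which the bonds change the electronic energy at B3LYP-D3(BJ)/def2-SVP in the gas phase is 24.1 kcal/mol above the complex of the two partners, with H5-C1 at 2.24 Å (bond order 0.01), N5-C6 at 1.81 Å (0.47), N5-H5 at 1.02 Å (0.88), C6-C1 at 1.62 Å (0.91).

Where does the top of the path lie? In the calculation, the transition state comes at 67% of the stretch of the path in which the bonds change. On its character, the blind forecast that the transition state would be late does not hold: judged by how far the bond changes have come, the transition state is central.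

How high is that top? The path's own level yields a barrier in electronic energy above the complex of the two partners at B3LYP-D3(BJ)/def2-SVP in the gas phase that comes to 71.2 kcal/mol. A single-point energy on the same geometry yields a barrier in electronic energy above the complex of the two partners at ωB97M-V/def2-TZVP//B3LYP-D3(BJ)/def2-SVP in the gas phase that comes to 75.1 kcal/mol. The blind forecast of 55.0 kcal/mol for the barrier in electronic energy above the complex of the two partners at B3LYP-D3(BJ)/def2-SVP in the gas phase came out 16.2 kcal/mol too low.

Do the bonds change one by one? For the nitrogen-carbon bond and the hydrogen's new bond, along the path H5-C1 lags behind N5-C6. The hydrogen's old bond is placed likewise: along the path N5-C6 changes before N5-H5. The two bonds to the hydrogen form a pair of their own: along the path N5-H5 and H5-C1 change together. For the remaining pair, the blind forecast that N5-C6 would change before C6-C1 along the path has the numbers leaning in its favour: they put N5-C6 ahead, though not by enough on every measure for a firm call.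

How many stages does the path have? The forecast that the path would run in two stages does not hold: the path has a single stage.

What is left to look at near the product end? The hydrogen's place between N5 and C1 and the distance from the vinyl carbon to the carbonyl carbon: at 98% of the stretch of the path in which the bonds change the electronic energy at B3LYP-D3(BJ)/def2-SVP in the gas phase is 21.4 kcal/mol above the complex of the two partners, with H5-C1 at 1.08 Å (bond order 0.88), N5-C6 at 1.43 Å (1.03), N5-H5 at 1.80 Å (0.05), C6-C1 at 2.57 Å (0.01).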